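Two bonds have to be made in `C[CH:1]=[N+:6]=[N-:3].N#C[C:8]1=[CH:2]CCC1>>C[C@@H:1]1[N:6]=[N:3][C@@:8]2(C#N)CCC[C@@H:2]12`: C1-C2 forms and N3-C8 forms, and nothing breaks outright. C1-N6 drops to a single bond. C2-C8 drops to a single bond. N6-N3 is drawn as a double bond on both sides of the arrow.

What does each partner bring? The diazo compound `C[CH:1]=[N+:6]=[N-:3]` has C1 at one end, carrying a methyl group and one hydrogen. C1 is joined to N6, the central nitrogen with a formal positive charge, and N3 is the terminal nitrogen with a formal negative charge. The other partner, `N#C[C:8]1=[CH:2]CCC1`, is a five-membered carbon ring with one double bond, C2-C8. C8 carries the cyano group, and C2 carries one hydrogen.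

Which end meets which? C1-C2 ties the methyl-bearing carbon to the hydrogen-bearing ring carbon. N3-C8 ties the terminal nitrogen to the carbon with the cyano group.

What stands at the end of the step? The product `C[C@@H:1]1[N:6]=[N:3][C@@:8]2(C#N)CCC[C@@H:2]12` has a new five-membered ring of C1, N6, N3, C8 and C2, fused to the carbon ring along C2-C8. The drawn product carries no formal charges, and its double bond between the two nitrogens lies inside the new ring. C8 now has four neighbours other than hydrogen: the cyano carbon, N3, C2 and a methylene of the carbon ring. C1, C2 and C8 are the three stereocentres as drawn.

How are the two new bonds arranged on the path? Both belong to the same step, and at the transition state the reacting atoms form a ring of five atoms: C1, C2, C8, N3 and N6.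

What does it cost to reach that ring?

Energies are electronic, at B3LYP-D3(BJ)/def2-SVP; the barrier is counted from the complex of the two partners; each number in a solvent rests on single points at the gas-phase geometries and is set against the gas phase; 0.5 kcal/mol or less counts as about the same.

The calculation gives this step a barrier of 13.1 kcal/mol in the gas phase.

With the conductor-like model, acetonitrile lowers the barrier by 3.0 kcal/mol; toluene lowers it by 1.5 kcal/mol.

With SMD, acetonitrile lowers the barrier by 2.8 kcal/mol; toluene lowers it by 0.9 kcal/mol.

For toluene SMD leaves the barrier 0.6 kcal/mol above the conductor-like model's, the larger of the two gaps between the models.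

Charges are IAO charges.

The labelled atoms are C1 with its methyl group, the central N6 and terminal N3 of the diazo unit, and the ring carbons C2 and C8; at them C1-C2 forms, N3-C8 forms, C1-N6 drops to a single bond and C2-C8 drops to a single bond.

The labelled atoms bear 0.22 e less charge, whatever its sign, at the transition state than at the reactant end of the path.

Of every 100 steps computed alike whose labelled atoms bear over 0.10 e less charge, signs aside, at the transition state, acetonitrile in the conductor-like model lowers the barrier in 31, leaves it about the same in 37 and raises it in 32: this step is one of the 31 with the lower barrier; in SMD acetonitrile lowers this step's barrier.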